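Read the left-hand structure of `c1ccc(C[N+:5](=[CH2:3])[CH-:10]/[CH:6]=[CH:9]\[CH3:1])cc1>>c1ccc(C[N:5]([CH3:3])/[CH:10]=[CH:6]\[CH:9]=[CH2:1])cc1` from the nitrogen outward. N5 bears the formal positive charge and carries a benzyl group. It is doubly bonded to the methylene carbon C3 and singly bonded to C10, which bears the formal negative charge. C10 is joined to C6, C6 is doubly bonded to C9, and C9 carries the methyl carbon C1, drawn cis to C10. H1 is one of the hydrogens of that methyl group. In the right-hand structure the former H1 is bonded to C3, and N5 carries a methyl group, the benzyl group and the chain from C10 to C1.

The step drawn here, read from left to right, is a [1,6] shift of hydrogen from a methyl group, cis to the dipole on the far carbon of the vinyl group, to the methylene end of a vinyl azomethine ylide, giving an N-methyl-1-aminodiene.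

H1-C3 forms and H1-C1 breaks. As drawn, C1-C9 rises to a double bond and C6-C10 rises to a double bond, while C9-C6 drops to a single bond and N5-C3 drops to a single bond. How high is the saddle point between these two structures? And which number is meant by that height, once the kind of energy, the level and the medium are allowed to vary?

Unless the sentence names something else, read every energy as electronic energy at ωB97M-V/def2-TZVP on geometries from B3LYP-D3(BJ)/def2-SVP in the gas phase and every barrier as measured from the reactant at its lowest located minimum. The calculation gives a barrier of 7.7 kcal/mol above the reactant at its lowest located minimum, in electronic energy at ωB97M-V/def2-TZVP//B3LYP-D3(BJ)/def2-SVP in the gas phase. Zero-point energy is the first term to enter, and the step then stands at a barrier of 6.3 kcal/mol above the reactant at its lowest located minimum, in electronic energy with zero-point energy at ωB97M-V/def2-TZVP//B3LYP-D3(BJ)/def2-SVP in the gas phase. Next comes a barrier of 5.2 kcal/mol above the reactant at its lowest located minimum, in enthalpy at ωB97M-V/def2-TZVP//B3LYP-D3(BJ)/def2-SVP in the gas phase. The free-energy treatment yields a barrier of 8.3 kcal/mol above the reactant at its lowest located minimum, in free energy (harmonic, 1 atm) at ωB97M-V/def2-TZVP//B3LYP-D3(BJ)/def2-SVP in the gas phase. A different treatment of the low modes gives a barrier of 7.8 kcal/mol above the reactant at its lowest located minimum, in free energy (low modes after Grimme, 1 atm) at ωB97M-V/def2-TZVP//B3LYP-D3(BJ)/def2-SVP in the gas phase.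

For a dissolved species, the standard state of a free energy is the reference concentration at which that free energy is quoted. Changing the standard state gives a barrier of 8.3 kcal/mol above the reactant at its lowest located minimum, in free energy (harmonic, 1 M) at ωB97M-V/def2-TZVP//B3LYP-D3(BJ)/def2-SVP in the gas phase. The same change, made with the low modes treated after Grimme, gives a barrier of 7.8 kcal/mol above the reactant at its lowest located minimum, in free energy (low modes after Grimme, 1 M) at ωB97M-V/def2-TZVP//B3LYP-D3(BJ)/def2-SVP in the gas phase.

The geometries can stay as they are while the method for the energy changes. One set of structures, the saddle point and the minima on both sides as optimised at B3LYP-D3(BJ)/def2-SVP, gives a barrier in electronic energy above the reactant at its lowest located minimum in the gas phase of 5.6 kcal/mol at B3LYP-D3(BJ)/def2-SVP, 5.5 kcal/mol at B3LYP-D3(BJ)/6-31G(d), 8.0 kcal/mol at B3LYP-D3(BJ)/def2-TZVP, 6.0 kcal/mol at PBE0-D3(BJ)/def2-TZVP and 7.7 kcal/mol at ωB97M-V/def2-TZVP. Taking a different basis set with the same functional, with B3LYP-D3(BJ)/def2-SVP as the reference, B3LYP-D3(BJ)/6-31G(d)//B3LYP-D3(BJ)/def2-SVP moves the barrier, counted from the reactant at its lowest located minimum, by no more than 0.1 kcal/mol, in electronic energy in the gas phase: the two values count as about the same. Taking a third basis set, with B3LYP-D3(BJ)/def2-SVP as the reference, B3LYP-D3(BJ)/def2-TZVP//B3LYP-D3(BJ)/def2-SVP gives a barrier, counted from the reactant at its lowest located minimum, that is 2.4 kcal/mol higher, in electronic energy in the gas phase. With a different functional as well, with B3LYP-D3(BJ)/def2-SVP as the reference, PBE0-D3(BJ)/def2-TZVP//B3LYP-D3(BJ)/def2-SVP moves the barrier, counted from the reactant at its lowest located minimum, by no more than 0.4 kcal/mol, in electronic energy in the gas phase: the two values count as about the same.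

Continuum media come last. At B3LYP-D3(BJ)/def2-SVP, in electronic energy, a conductor-like polarizable continuum model of acetonitrile in place of the gas phase moves the barrier, counted from the reactant at its lowest located minimum, by 0.5 kcal/mol: the two values count as about the same. With the second model of that solvent, at B3LYP-D3(BJ)/def2-SVP, in electronic energy, the SMD (solvation model based on density) continuum model of acetonitrile in place of the gas phase moves the barrier, counted from the reactant at its lowest located minimum, by 0.5 kcal/mol: the two values count as about the same. Turning to the other solvent, at B3LYP-D3(BJ)/def2-SVP, in electronic energy, a conductor-like polarizable continuum model of toluene in place of the gas phase moves the barrier, counted from the reactant at its lowest located minimum, by 0.3 kcal/mol: the two values count as about the same. With its second model, at B3LYP-D3(BJ)/def2-SVP, in electronic energy, the SMD (solvation model based on density) continuum model of toluene in place of the gas phase moves the barrier, counted from the reactant at its lowest located minimum, by 0.3 kcal/mol: the two values count as about the same.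

The path ends with a -26.2 kcal/mol reaction energy between the minima at the two ends of the path, in electronic energy at ωB97M-V/def2-TZVP//B3LYP-D3(BJ)/def2-SVP in the gas phase. The calculation finds a -22.3 kcal/mol reaction energy between the minima at the two ends of the path, in electronic energy at B3LYP-D3(BJ)/def2-SVP in the gas phase.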